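`C[C:4](C)=[CH:1][CH2:2][O:3][S@:8](=O)c1ccccc1`

C4-S8 and C2-O3 are the two bonds at stake: one has to be made and the other broken. The step as drawn is `C[C:4](C)=[CH:1][CH2:2][O:3][S@:8](=O)c1ccccc1>>C[C:4](C)([CH:1]=[CH2:2])[S@@:8](=O)(c1ccccc1)=[O:3]`.

The step drawn here, read from left to right, is a [2,3] rearrangement of an allyl sulfinate to an allyl sulfone.

What is the molecule on the left? Its sulfur, S8, bears a phenyl ring, a terminal oxygen joined by a double bond, and O3 joined by a single bond. O3 is bonded to the methylene carbon C2, and C2 to C1. C1 carries one hydrogen and is joined by a double bond to C4, and C4 bears two methyl groups.

And the molecule on the right? It is a sulfone. S8 bears the phenyl ring, two oxygens joined by double bonds, one of them O3, and a single bond to C4. C4 bears the two methyl groups and C1, and C1 carries one hydrogen and is joined by a double bond to the methylene end C2.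

Which bonds differ between the two sides? New on the product side is C4-S8, and gone is C2-O3. Of the bonds present on both sides, C1-C2 rises to a double bond, C4-C1 drops to a single bond, and O3-S8 rises to a double bond.

What do the reacting atoms form at the transition state? They form a ring of five atoms: C4, C1, C2, O3 and S8.

Reaction energies are differences between the reactant and the product, each at its lowest located minimum; the geometries come from B3LYP-D3(BJ)/def2-SVP and stay the same at both levels; electronic energies in the gas phase are used throughout. For this step the calculation gives a reaction energy of -11.0 kcal/mol at M06-2X/def2-TZVP and of -12.8 kcal/mol at ωB97M-V/def2-TZVP: the reaction energy shifts by -1.8 kcal/mol. In this class, with 97 steps counted, the shift has a median of -2.1 kcal/mol, eight of ten from -2.4 kcal/mol to -1.8 kcal/mol; among those counted, this step lies at the upper end of that span. On a further step of the class, the class's rule gives its reaction energy at ωB97M-V/def2-TZVP as the one at M06-2X/def2-TZVP less 2.1 kcal/mol, with a margin of 0.3 kcal/mol, that span's farthest reach from its median; what the margin covers is the shift's spread among the counted steps, not the error of either level. This step by the rule: -11.0 kcal/mol less 2.1 kcal/mol comes to -13.1 kcal/mol; the value computed at ωB97M-V/def2-TZVP is -12.8 kcal/mol; 0.3 kcal/mol apart, inside the margin.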